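I start with what is drawn. The reactant is `CC(=O)[N:2]1C[CH2:3]1`, a ring of three atoms: one nitrogen and two carbons. N2 carries an acetyl group, and its carbonyl carbon is bonded directly to N2. C3 is a ring carbon next to N2 and bears H3. The product is `CC(=O)[NH+:2]1[CH-:3]C1`. There the former H3 sits on N2, which has a formal positive charge, and C3 has a formal negative charge.

Now the bonds. C3-H3 breaks. N2-H3 forms. N2, C3 and H3 make a ring of three atoms at the transition state. No second molecule takes part.

What would one expect from the structures alone? The forecaster reasoned that the acetyl group ties up the lone pair on N2, so that N2 should be a poor acceptor for H3. It thought that C3 would hold a negative charge poorly, since no conjugating group is attached to it. The forecaster concluded that the product should lie high above the reactant, and that the transition state should therefore come late and be costly to reach. It expected C3-H3 to stretch before the lone pair on N2 could engage H3, so that the break would lead the new bond. It pictured a single passage over one saddle, and it expected no intermediate on the way.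

I need conventions before I walk the path. On energies, unless something else is named, an energy here is an electronic energy at B3LYP-D3(BJ)/def2-SVP in the gas phase, and a barrier is counted from the minimum at the reactant end of the path. On the electronic bookkeeping, charges are IAO charges and bond orders are Wiberg bond orders in the IAO basis.

I begin near the reactant end and look at where H3 stands between its two partners. At this level, at 8% of the stretch of the path in which the bonds change the energy at B3LYP-D3(BJ)/def2-SVP is 48.3 kcal/mol, with N2-H3 at 1.60 Å (bond order 0.08), C3-H3 at 1.12 Å (0.86).

Next question: how high is the top? The calculation gives a 70.2 kcal/mol barrier in electronic energy above the minimum at the reactant end of the path at B3LYP-D3(BJ)/def2-SVP in the gas phase, and beside it a 69.4 kcal/mol barrier in electronic energy above the minimum at the reactant end of the path at ωB97M-V/def2-TZVP//B3LYP-D3(BJ)/def2-SVP in the gas phase. On the height, the blind forecast of 65.0 kcal/mol for the barrier in electronic energy above the minimum at the reactant end of the path at B3LYP-D3(BJ)/def2-SVP in the gas phase came out 5.2 kcal/mol too low.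

Where does that top lie on the path? On its place, the blind forecast that the transition state would be late does not hold: this is a central transition state.

I go on toward the product end and look at H3 again. At this level, at 94% of the stretch of the path in which the bonds change the energy at B3LYP-D3(BJ)/def2-SVP is 63.7 kcal/mol, with N2-H3 at 1.02 Å (bond order 0.82), C3-H3 at 1.86 Å (0.06).

How many stages does the path have? On that count, the blind forecast that the path would run in one stage holds: the path has a single stage.

One question remains, that of which bond moves ahead of the other. On the sequence, the forecast that C3-H3 would change before N2-H3 along the path stays open: the calculation does not settle it.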